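Start with the drawn reactant `[H]/N=C1\O[C@H]2CC[C@@H]12`, with labels `[H]/N=C1\[O:6][C@H:8]2CC[C@@H:9]12`. Two four-membered rings share one bond, C8-C9. One ring holds the oxygen O6 and a carbon that carries an imine group; the other ring is all carbon. C8 sits next to O6 and bears the hydrogen H8. C9 sits next to the imine carbon and bears a hydrogen of its own.

The product is `[H]/N=C1/[CH2:9]CC[C-:8]=[O+:6]1`, a single six-membered ring. To get there the shared bond C8-C9 breaks, which merges the two small rings. The bond C8-H8 breaks as well, and the new bond C9-H8 forms, so C9 ends as a methylene group. C8 is left with no hydrogen and is drawn with a negative formal charge, while O6 takes the positive one; O6-C8 rises to a double bond. At the saddle point C8, C9 and H8 make up a three-membered ring of reacting atoms, and O6-C8 lies outside it.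

How high is the barrier for such a hydrogen shift with ring opening, and how does the number depend on the level chosen? For the convention, the level is B3LYP-D3(BJ)/def2-SVP in the gas phase and the energies are given in electronic energy, unless something else is named; a barrier is counted from the minimum at the reactant end of the path. The other levels are single points on the same optimised structures.

The shifts come before the barriers. With the dispersion term taken out of the geometry's own level, the calculation says this much: at B3LYP-D3(BJ)/def2-SVP, in electronic energy, the D3(BJ) dispersion term moves the barrier, counted from the minimum at the reactant end of the path, by 0.6 kcal/mol, which counts as about the same. Next, going from B3LYP-D3(BJ)/def2-SVP to M06-2X/def2-TZVP//B3LYP-D3(BJ)/def2-SVP, in electronic energy in the gas phase, raises the barrier, counted from the minimum at the reactant end of the path, by 2.9 kcal/mol. Then, going from B3LYP-D3(BJ)/def2-SVP to ωB97M-V/def2-TZVP//B3LYP-D3(BJ)/def2-SVP, in electronic energy in the gas phase, raises the barrier, counted from the minimum at the reactant end of the path, by 2.6 kcal/mol.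

Now the barriers themselves, level by level: on the geometries optimised at B3LYP-D3(BJ)/def2-SVP, the saddle point's and those of the minima on both sides, the barrier in electronic energy above the minimum at the reactant end of the path in the gas phase comes to 68.8 kcal/mol at B3LYP-D3(BJ)/def2-SVP, 69.4 kcal/mol at B3LYP/def2-SVP, 71.7 kcal/mol at M06-2X/def2-TZVP and 71.4 kcal/mol at ωB97M-V/def2-TZVP.

What does the ring-opened product cost relative to the bicycle? At the geometry's own level the computed answer is a 26.5 kcal/mol reaction energy in electronic energy between the minima at the two ends of the path at B3LYP-D3(BJ)/def2-SVP in the gas phase. Leaving out the dispersion term yields a 27.1 kcal/mol reaction energy in electronic energy between the minima at the two ends of the path at B3LYP/def2-SVP//B3LYP-D3(BJ)/def2-SVP in the gas phase. The third level returns a 27.1 kcal/mol reaction energy in electronic energy between the minima at the two ends of the path at M06-2X/def2-TZVP//B3LYP-D3(BJ)/def2-SVP in the gas phase. For the fourth, the calculation finds a 27.6 kcal/mol reaction energy in electronic energy between the minima at the two ends of the path at ωB97M-V/def2-TZVP//B3LYP-D3(BJ)/def2-SVP in the gas phase.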